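How much does it cost to pull dinitrogen out of a three-membered ring whose one carbon carries fluorine? The reaction as drawn is `c1ccc(OC[C@@:8]2([F:2])[N:1]=[N:7]2)cc1>>c1ccc(OC[C:8][F:2])cc1.[N:1]#[N:7]`. The step drawn here, read from left to right, is a loss of dinitrogen from a diazirine to a carbene.

Start with the left side. C8 is the ring carbon, and N1 and N7 complete the ring, joined to each other by a double bond. Outside the ring, C8 holds F2 and a methylene group, which leads through an oxygen to a phenyl ring. On the right side, C8 still holds both of those groups but has no nitrogen left on it, and N1 and N7 leave as dinitrogen, with a triple bond between them. So two bonds have to break, C8-N1 and C8-N7, and no new bond forms to any other atom.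

Anyone planning to put this compound to work wants three answers. How do the two ring bonds give way? Where between reactant and products does the saddle point lie? How high is the climb?

Begin with the ring itself. The optimised reactant has C8-N1 at 1.43 Å at the reactant end of the path and C8-N7 at 1.43 Å. The saddle point, which has a single imaginary frequency of 519i cm-1, shows lengths of 2.01 Å for C8-N1 and 1.72 Å for C8-N7 at the transition state. Of the stretching of the two breaking bonds in the imaginary mode, C8-N1 makes up 58%. For a measure of how far each bond has gone, by bond order is meant the Wiberg bond order in the IAO basis, by charge the IAO charge, at B3LYP-D3(BJ)/def2-SVP. The two ring bonds stand at a bond order of 0.54 for C8-N1 at the transition state and a bond order of 0.66 for C8-N7. C8-N1 has covered 44% of the way to its product bond order, and C8-N7 has covered 32% of the way to its product bond order. The path runs in one stage.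

What about the atoms that stay bonded to each other? The nitrogen pair shows a bond order of 2.36 for N1-N7 at the transition state, and the bond to fluorine shows a bond order of 1.04 for F2-C8. Does charge shift on the ring carbon on the way up? That atom carries 0.41 e on C8 at the reactant end of the path, set against 0.20 e on C8 at the transition state.

That leaves the position of the saddle point on the path. On average the two breaking bonds stand at 38% of their change in bond order, and the saddle point is early.

Now for the price of getting there. Here, unless something else is named, barriers are counted from the minimum at the reactant end of the path and given in electronic energy, in the gas phase, at ωB97M-V/def2-TZVP//B3LYP-D3(BJ)/def2-SVP. For this ring the calculation gives a barrier that comes to 37.0 kcal/mol above the minimum at the reactant end of the path, in electronic energy at ωB97M-V/def2-TZVP//B3LYP-D3(BJ)/def2-SVP in the gas phase. Does a polar medium change that figure for anyone choosing a reaction solvent? Going from the gas phase to the SMD (solvation model based on density) continuum model of acetonitrile at B3LYP-D3(BJ)/def2-SVP, in electronic energy, raises the barrier, counted from the reactant at its lowest located minimum, by 1.7 kcal/mol.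

And where does the step end, once the dinitrogen has gone? The path closes on a 6.0 kcal/mol reaction energy between the minima at the two ends of the path, in electronic energy at ωB97M-V/def2-TZVP//B3LYP-D3(BJ)/def2-SVP in the gas phase.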